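`CC(=O)/[CH:7]=[N+:5](/C)[CH2-:9].N#C/[CH:6]=[CH:3]/C#N`

Two bonds have to be made, C7-C6 and C9-C3, and the reaction that makes them is drawn as `CC(=O)/[CH:7]=[N+:5](/C)[CH2-:9].N#C/[CH:6]=[CH:3]/C#N>>CC(=O)[C@@H:7]1[N:5](C)[CH2:9][C@@H:3](C#N)[C@@H:6]1C#N`. The step drawn here, read from left to right, is a 1,3-dipolar cycloaddition of an azomethine ylide to an alkene. Two molecules stand on the left. The azomethine ylide is a chain of three atoms, C7, N5 and C9, with a formal positive charge on N5 and a formal negative charge on C9, which is a methylene end. N5 is drawn double-bonded to C7 and carries a methyl group, while C7 carries one hydrogen and an acetyl group. The alkene consists of C6 and C3, each with one hydrogen and one cyano group, and its two cyano groups are drawn trans across the double bond. One molecule stands on the right: a neutral pyrrolidine, whose five-membered ring runs through N5, C9, C3, C6 and C7. C6-C3 drops to a single bond. The link between C7 and N5 is drawn single in the product, and the formal charges on N5 and C9 are gone. No pair of atoms bonded on the left is parted on the right. The ring carbons C7, C6 and C3 are each drawn with a defined configuration. Both levels are run on one set of geometries, from B3LYP-D3(BJ)/def2-SVP; the energies are electronic, in the gas phase; by reaction energy is meant the difference between the separate, relaxed molecules of the two sides. For this step the calculation gives a reaction energy of -48.2 kcal/mol at B3LYP-D3(BJ)/def2-SVP and of -56.2 kcal/mol at ωB97M-V/def2-TZVP: the reaction energy shifts by -8.0 kcal/mol. Over 449 counted steps of this class, the shift has its median at -6.9 kcal/mol; -8.5 kcal/mol to -5.0 kcal/mol holds eight of ten; this step, one of those counted, lies inside that span. For a further step in this class, the estimate of the reaction energy at ωB97M-V/def2-TZVP is the value at B3LYP-D3(BJ)/def2-SVP less 6.9 kcal/mol, with a margin of 1.9 kcal/mol, that span's farthest reach from its median; such a margin covers the move from one level to the other and says nothing of the error left at the second. This step by the rule: -48.2 kcal/mol less 6.9 kcal/mol comes to -55.1 kcal/mol, where ωB97M-V/def2-TZVP gives -56.2 kcal/mol, 1.1 kcal/mol away, inside the margin.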